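The forecaster could see the structures, the bonds that change, the level of the calculation and the medium. It could see no number from the calculation.

The reaction as drawn is `C[C@@:10](Oc1ccccc1)([N@H+:2]1CC[C@H](OCc2ccccc2)[C@H]1C(=O)Cn1cnc2cccnc2c1=O)[O-:8].c1ccc[nH:9][c:11]1=[O:3]>>C1C[C@@H]([C@@H](C(=O)Cn2cnc3c(c2=O)nccc3)[N:2]1[C@@:10](Oc1ccccc1)([OH:8])C)OCc1ccccc1.c1ccc[n:9][c:11]1[OH:3]`. As drawn, the step is a proton relay by way of 2-pyridone that turns a zwitterionic tetrahedral adduct into the neutral one.

What can be read off the drawing? In the substrate, C10 bears a methyl group, a phenoxy group, the oxygen O8 and the ring nitrogen N2. O8 has a formal negative charge, and N2 has a formal positive charge and carries H2. N2 belongs to a five-membered ring, which also holds a benzyloxy group and a ketone side chain. The pyridone carries H9 on N9, and its C11 bears O3. Two bonds form, O8-H9 and H2-O3, and two break, N2-H2 and N9-H9.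

How high should the barrier be? The forecaster reasoned that separated charges on neighbouring atoms of C10 would be poorly stabilised in the gas phase, so the reactants should lie high and the step should be strongly downhill. It pictured the pyridone in a weak contact with O8 among the reactants. It concluded that the large driving force and the prepared contacts should hold the barrier down.

How far should each proton have moved at the highest point? The forecaster mistakenly reasoned that the alkoxide oxygen O8 was far more basic than the pyridone anion, whereas the nearby positive charge on N2 makes O8 the weaker base. On that mistaken premise it expected H9 to move with almost no resistance, so O8-H9 should be only slightly stretched beyond a normal hydroxyl length. H2 should remain mainly on N2, and the forming H2-O3 bond should be long.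

Now to the calculation. A neural network potential named OrbMol v2 gave both energies and geometries. Numbers mean gas-phase electronic energy, measured from the path's first minimum; at the reactant end the molecules lie together as one complex.

What are the energies? The step as a whole has a reaction energy that comes to -3.8 kcal/mol between the two end minima, the products staying together as one complex. The saddle point presents a 4.4 kcal/mol barrier. The blind guess of 3.0 kcal/mol for the barrier lies 1.4 kcal/mol under the calculated value. A single arrangement and conformer of the partners was followed, and a lower one is not ruled out.

What does the saddle point look like around the two heavy atoms that face the protons? The Wiberg bond orders stem from GFN2-xTB. The oxygen on C10 and the oxygen on C11 show a C10-O8 bond order of 1.14 in the transition structure and an O3-C11 bond order of 1.40.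

What of H9? The pyridone brings an N9-H9 distance of 1.05 Å at the path's reactant end. The neutral adduct has O8-H9 at 0.99 Å at the path's end. Between N9 and O8, the saddle point places H9 with N9-H9 of length 1.34 Å at the transition state and an O8-H9 distance of 1.17 Å in the transition structure. The forecast of 1.12 Å for O8-H9 is 0.05 Å shorter than the calculated value. The matching figures for bond strength are an N9-H9 bond order of 0.37 and an O8-H9 bond order of 0.50.

And H2? The substrate brings an N2-H2 distance of 1.04 Å in the path's first minimum. The second product has H2-O3 measuring 0.99 Å at the product end of the path. Between N2 and O3, the saddle point has an N2-H2 bond order of 0.69 at the transition state and an H2-O3 bond order of 0.19. The lengths that go with them are an N2-H2 distance of 1.10 Å in the transition state and an H2-O3 distance of 1.50 Å at the transition state. The forecast of 1.42 Å for H2-O3 is 0.08 Å shorter than the calculated value. The potential stands in for ωB97M-V in def2-TZVPD. A shift fitted to DFT on similar steps lowered the energy of the saddle point by three tenths of a kcal/mol. Zero-point energy is left out of the electronic energies, while a hydrogen moves in this step.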